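The drawn step is `[C@@H]1(C(C)C)CC[C@@H]([C@]21C[C@H]([OH:5])C(=CC2)C)C(N)=O.c1c[n+:4](ccc1N(C)C)[C:8](=O)C.CC([O-:7])=O>>C[C:8]([O:5][C@H]1C[C@@]2([C@H](CC[C@H]2C(C)C)C(N)=O)CC=C1C)=O.CC([OH:7])=O.c1cc(N(C)C)cc[n:4]1`. The left side holds the substrate, the acetyl dimethylaminopyridinium and the acetate. The substrate joins a six-membered ring and a five-membered ring at one spiro carbon. Its hydroxyl group, O5-H5, stands on the ring that holds the alkene, beside the carbon bearing the methyl group. In the acetyl dimethylaminopyridinium the acetyl carbon C8 is bonded to the ring nitrogen N4, which bears the formal positive charge. The acetate carries its negative charge on O7. On the right, O5-C8 and H5-O7 form, while C8-N4 and O5-H5 break. That side holds the acetate ester of the substrate, acetic acid and the neutral dimethylaminopyridine.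

What happens here is an acyl transfer from an acyl pyridinium ion to an alcohol, with a carboxylate taking the proton.

The forecaster was shown the structures, the changing bonds, the method and what was asked, but no number. In the gas phase the forecaster expected the reactants to lie as a tight ion pair. The forecaster reasoned that this Coulomb attraction would have to be partly maintained as the partners reorganise. The acetate would have to shift to act as a base, and the carbonyl would have to pyramidalise. The forecaster thought that the dimethylamino group would donate into the ring and add some cost by making C8 less electrophilic. Attack at O5 should meet only mild hindrance at this secondary centre. These costs should fix the height of the barrier. The forecaster reasoned that an alcohol would be a poor nucleophile until substantially deprotonated, and that acetate would be a strong base in the gas phase. H5 should therefore lie well over towards O7 at the saddle. The forecaster expected that alkoxide character on O5 would allow attack at a fairly short O5-C8 distance.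

Both energies and geometries come from OrbMol v2, which is a neural network potential. The potential was built to copy ωB97M-V/def2-TZVPD. A small network trained on related steps at the potential's target DFT level corrected the electronic energies. Counting starts at the path's first minimum, in gas-phase electronic energy; in that minimum the molecules lie together as a single complex.

The overall step has a reaction energy of -13.2 kcal/mol, between the minima at either end, with the products still together as one complex. The computation shows a barrier of 10.5 kcal/mol, and the blind forecast of 12.0 kcal/mol for the barrier came out 1.5 kcal/mol too high. The start is one located arrangement of the partners, in one conformer, which need not be the lowest.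

The bonds that break are C8-N4 measuring 1.46 Å at the start of the path and O5-H5 measuring 0.98 Å at the start of the path. Beside these come C8-N4 measuring 1.53 Å at the saddle point and O5-H5 measuring 1.18 Å at the transition state. The bond orders are Wiberg values, taken from GFN2-xTB. The same breaking bonds carry C8-N4 with a bond order of 0.82 at the saddle point and O5-H5 with a bond order of 0.43. The forming bonds carry O5-C8 with a bond order of 0.38 and H5-O7 with a bond order of 0.39.

For the new bond to the acyl carbon, the optimised structures give O5-C8 measuring 1.36 Å at the product end. The same bond appears as O5-C8 measuring 1.88 Å at the transition state, and the forecast of 1.70 Å for O5-C8 turned out 0.18 Å too short. The new bond to the acetate oxygen shows H5-O7 of length 0.98 Å in the path's last minimum. Computed beside it is H5-O7 measuring 1.24 Å at the saddle point, and the guess of 1.15 Å for H5-O7 turned out 0.09 Å too short. Zero-point energy is left out of the electronic energies, and a hydrogen moves in this step. The drawing leaves out a hydrogen bond from a hydrogen on nitrogen of the substrate that stays on its atom to a carboxylate oxygen of the acetate (two bonds from O7), present at the start and at the transition state. At the end of this path the pyridine has left the carbon; a shallow tetrahedral adduct on the way is not ruled out at the reference level.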